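`CCOC(=O)C(C)(C)[C:5]1([Cl:4])[N:6]=[N:7]1`

Student: How high is the barrier in this step, and where on the path does its top lie?

Tutor: The bonds to look at are the ones that have to be broken, C5-N6 and C5-N7, in `CCOC(=O)C(C)(C)[C:5]1([Cl:4])[N:6]=[N:7]1>>CCOC(=O)C(C)(C)[C:5][Cl:4].[N:6]#[N:7]`. No new bond has to be made anywhere in the drawing. Take your time with it, and read the left side outward from the ring. That side holds a ring of three atoms, one carbon and two nitrogens. C5 is the ring carbon, and N6 and N7 are the ring nitrogens. C5 also carries Cl4, and its fourth bond goes to a carbon that holds two methyl groups and the ethyl ester group. Now read the right side. C5 has only two neighbours there: Cl4 and that same carbon. N6 and N7 stand apart as a molecule of their own, and N6-N7 is drawn double on the left and triple on the right. Each atom keeps its label on both sides, so you can trace every one of them across the arrow.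

As drawn, from left to right, this step is a loss of dinitrogen from a diazirine to a carbene.

Now we walk along the path from the reactant end. Two conventions come in here, and every number from now on leans on them. Unless something else is named, barriers are counted from the minimum at the reactant end of the path and given in electronic energy, in the gas phase, at B3LYP-D3(BJ)/def2-SVP. The bond orders are of Wiberg's kind, in the IAO basis.

Put your finger on C5 and look at its two bonds to the ring nitrogens, C5-N6 and C5-N7: at 3% of the stretch of the path in which the bonds change, the electronic energy at B3LYP-D3(BJ)/def2-SVP in the gas phase is 17.7 kcal/mol above the minimum at the reactant end of the path, with C5-N6 at 1.51 Å (bond order 0.94), C5-N7 at 1.66 Å (0.87).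

Where does the transition state lie for the loss of N6 and N7 from C5? The transition state comes at 31% of the stretch of the path in which the bonds change. How high does that point stand? The calculation gives a barrier of 37.5 kcal/mol at B3LYP-D3(BJ)/def2-SVP in the gas phase, in electronic energy, above the minimum at the reactant end of the path. Beside it comes a barrier of 37.9 kcal/mol at ωB97M-V/def2-TZVP//B3LYP-D3(BJ)/def2-SVP in the gas phase, in electronic energy, above the minimum at the reactant end of the path.

How far have C5-N6 and C5-N7 changed at that point? At the transition state the two breaking bonds stand, on average, at 42% of their change in bond order; under 40% counts as early and over 60% as late, so it is central; the per cent of the stretch measures something else, the place on the way. Along the path the bonds change in one stage.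

Put your finger back on C5 and read C5-N6 and C5-N7 again: at 75% of the stretch of the path in which the bonds change, the electronic energy at B3LYP-D3(BJ)/def2-SVP in the gas phase is 25.3 kcal/mol above the minimum at the reactant end of the path, with C5-N6 at 2.33 Å (bond order 0.12), C5-N7 at 2.61 Å (0.09).

The path goes on beyond the point at 75% of that stretch: the energy there is still 11.7 kcal/mol above the minimum at the product end of the path. The step as a whole carries a reaction energy of 13.6 kcal/mol at B3LYP-D3(BJ)/def2-SVP in the gas phase, in electronic energy, between the minima at the two ends of the path.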